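In `CC(C)C/[C:6](=[N:7]\C)[N:5]=[N+:2]=[N-:1]>>CC(C)C[c:6]1[n:7](C)[n:1][n:2][n:5]1` the one bond to be made is N7-N1, and the bonds to be reworked are C6-N5, N7-C6, N5-N2 and N2-N1, each of which stays in place from reactant to product. The step drawn here, read from left to right, is an azide-tetrazole ring closure.

The reactant, `C/[N:7]=[C:6](\CC(C)C)[N:5]=[N+:2]=[N-:1]`, is an open-chain molecule. C6 has three neighbours: the methylene end of an isobutyl group, N5 of the azide group, and N7, to which it is joined by a double bond. N7 carries a methyl group as its other substituent. The azide group is a chain of three nitrogen atoms: N5 is attached to C6, N2 stands in the middle with a formal positive charge, and N1 is the terminal atom with a formal negative charge. N1 carries no substituent and is joined to N2 by a double bond as drawn. The five atoms N7, C6, N5, N2 and N1 therefore form one connected chain with N7 and N1 at its two ends, so a bond between these ends closes a ring.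

The product, `CC(C)C[c:6]1[n:5][n:2][n:1][n:7]1C`, is a tetrazole, drawn without formal charges, and its five-membered ring holds one carbon and four nitrogen atoms. Going round the ring, the atoms stand in the order C6, N7, N1, N2, N5, and N5 is joined back to C6. N7 now has three neighbours: C6, N1 and the carbon of its methyl group. N1 has two, N2 and N7. C6 keeps the isobutyl group as its one substituent, and N5, N2 and N1 carry none.

Of the bonds that change, N7-N1 forms and closes the ring. C6-N5, drawn as a single bond in the reactant, gains double-bond character. N7-C6, N5-N2 and N2-N1, each drawn as a double bond in the reactant, become bonds of the aromatic ring. Every ring atom comes from the chain of the reactant, and one molecule goes over into one molecule, with nothing added or released. The bonds within the isobutyl group and the methyl group stay as they are.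

Counted from the minimum at the reactant end of the path, the energies are electronic, at B3LYP-D3(BJ)/def2-SVP in the gas phase; how far a bond has come is measured by the share made of its change in Wiberg bond order from end to end of the path. 13.3 kcal/mol up to the saddle point, -17.1 kcal/mol from end to end of the path. At the saddle point N7-N1 measures 2.19 Å (bond order 0.32). The forming bond has come 24% of its way at the saddle point; the 382 steps of its class computed alike show a median of 36%, eight of ten between 23% and 39%: this step lies at the lower edge of that span. Of these steps the half with a reaction energy of +0.9 kcal/mol or under has its saddle points at a median of 25%, the other half at 38%: in this class the bonds have come less far at the saddle points of the steps with the lower reaction energies; this step is of the half with the lower reaction energies. Its class beside two others computed alike, in the order of their median reaction energies; each gives that median and the median of how far the bonds have come at the saddle points: a retro-Diels-Alder loss of dinitrogen from a 3,6-dihydropyridazine to a diene, 274 steps: -31.5 kcal/mol, 38%; a rearrangement of an isocyanide to a nitrile, 195 steps: -19.3 kcal/mol, 61%; this step's class, 382 steps: +0.9 kcal/mol, 36%. At the more reliable ωB97M-V/def2-TZVP the median reaction energy for this step's class would be about -5 kcal/mol in place of +0.9 kcal/mol, so over half of the steps counted for it are downhill, not uphill.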